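In `C=C[C:3]#[N+:6][O-:9].CC[C:7]#[C:2]C(=O)OC>>C=C[c:3]1[n:6][o:9][c:7](CC)[c:2]1C(=O)OC` the bonds that have to be made are C3-C2 and O9-C7, and none has to be broken as drawn. As drawn, from left to right, this step is a 1,3-dipolar cycloaddition of a nitrile oxide to an alkyne. The nitrile oxide `C=C[C:3]#[N+:6][O-:9]` has C3 triple-bonded to N6, which bears the formal positive charge, and N6 singly bonded to O9, which bears the formal negative charge; C3 also carries a vinyl group. The alkyne `CC[C:7]#[C:2]C(=O)OC` is internal: C7 and C2 share the triple bond, with an ethyl group on C7 and a methyl ester group on C2. Of the two pairings open to these ends, the one drawn joins the vinyl-bearing C3 to the ester-bearing C2, and O9 to the ethyl-bearing C7. The product `C=C[c:3]1[n:6][o:9][c:7](CC)[c:2]1C(=O)OC` has a new five-membered ring of C3, N6, O9, C7 and C2, drawn with no formal charges, and C3-N6 and C2-C7, triple in the reactants, are ring bonds there. Gas phase, electronic energies, barriers from the separated molecules; the geometries come from B3LYP-D3(BJ)/def2-SVP. Between M06-2X/def2-TZVP and ωB97M-V/def2-TZVP this step's barrier moves by -3.3 kcal/mol: from 15.4 kcal/mol to 12.1 kcal/mol. The class's own record, 138 steps computed alike: a median move of -3.0 kcal/mol, eight of ten from -3.8 kcal/mol to -1.6 kcal/mol: this step lies inside that span. The barrier at ωB97M-V/def2-TZVP of a next step computed alike is estimated by its barrier at M06-2X/def2-TZVP with the class's median added, give or take 1.4 kcal/mol: in the class itself that held for eight of ten or more of the steps. If nothing is added, this step's barrier at M06-2X/def2-TZVP is 3.3 kcal/mol off the one at ωB97M-V/def2-TZVP; the class's median added gives a sum of 12.4 kcal/mol, 0.3 kcal/mol away: within the allowance. This step is itself among the 138 steps counted.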